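In `C[C:4](Cl)=[C:6]=O.COC(=O)OC[CH:8]=[O:1]>>COC(=O)OC[C@@H:8]1[C@@:4](C)(Cl)[C:6](=O)[O:1]1`, the end carbon C4 of the ketene bears a methyl group and a chlorine atom and is double-bonded to C6, which carries the ketene oxygen and no other group. The second molecule is an aldehyde: C8 is double-bonded to O1 and bears one hydrogen and a methylene group, and this methylene group is joined through an oxygen atom to a methyl carbonate unit. The two molecules join across these two double bonds. The new bond C4-C8 forms between the substituted end of the ketene and the aldehyde carbon, and the new bond C6-O1 forms between the carbonyl carbon of the ketene and the aldehyde oxygen. C4-C6 drops to a single bond, and C8-O1 drops to a single bond. The product contains a new four-membered lactone ring of three carbon atoms and one oxygen atom. C4 and C8 are now saturated ring carbons and stereocentres, C6 is the lactone carbonyl carbon, and O1 is the ring oxygen bonded to C6 and C8.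

The numbers of 43 reactions of our own computing, each, as drawn, a [2+2] cycloaddition of a ketene with a carbonyl compound to a beta-lactone, stand together on a card (a summary in numbers, counted over reactions of one class) of this reaction's class; all of them pair dichloroketene, or a ketene with a methyl group and a further group on its end carbon, with an aliphatic aldehyde. The level is ωB97M-V/def2-TZVP//B3LYP-D3(BJ)/def2-SVP in the gas phase, the energies are electronic, and a barrier counts from the separated molecules. On the card the middle eight tenths of the barriers run from 14.8 kcal/mol to 26.1 kcal/mol, around a median of 20.5 kcal/mol. The card's test on itself: each member is left out in turn and given the median of the others; the mean absolute error is 3.4 kcal/mol, and 37% of the estimates lie within two kcal/mol. The other members' median gives this reaction 20.3 kcal/mol. This reaction's barrier from the calculation itself is 24.8 kcal/mol. That lies inside the span of the card's middle eight tenths. By 4.5 kcal/mol the estimate is too low: a miss larger than the card's mean error, 3.4 kcal/mol. At the saddle point, the card has C4-C8 between 2.11 Å and 2.60 Å in eight of ten reactions and estimates 2.39 Å; calculated: 2.39 Å; the card has C6-O1 between 1.58 Å and 2.08 Å in eight of ten reactions and estimates 1.86 Å; calculated: 1.81 Å.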